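`C[O:2][C@@H:4](C)/[N:6]=[C:1](/C)N`

On the left-hand side, C4 carries a methoxy group through O2, a methyl group and a hydrogen, and it is tied to N6. N6 is double-bonded to C1, which carries a methyl group and an amino group. The reaction as drawn is `C[O:2][C@@H:4](C)/[N:6]=[C:1](/C)N>>C[O:2][C@@:1](C)(N)/[N:6]=[CH:4]/C`. The methoxy group moves across N6 from C4 to C1. C1-O2 forms and C4-O2 breaks. In the drawing, C1-N6 drops to a single bond and C4-N6 rises to a double bond. At the transition state, C4, O2, C1 and N6 make a ring of four atoms.

The forecaster reasoned that only one such arrangement could form, so the path should run through one transition state in a single stage. The forecaster expected C4-O2 to go ahead of C1-O2. It reasoned that the lone pair on N6 should push into C4 as that bond stretches. The forecaster thought the amino group would make C1 a poor electrophile, so that O2 would be taken up only once its departure from C4 had gone some way. The forecaster judged that the overall change should be modest, and that the transition state should sit near the middle of the path. The forecaster reasoned that a shift through four atoms should be costly, and that the loss of amidine conjugation would add to the cost.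

Now for the calculation. Barriers are counted from the minimum at the reactant end of the path; unless something else is named they are given in electronic energy, in the gas phase, at B3LYP-D3(BJ)/def2-SVP. Charges are IAO charges and bond orders are Wiberg bond orders in the IAO basis.

Start with O2 and its two carbons: at 3% of the stretch of the path in which the bonds change the electronic energy at B3LYP-D3(BJ)/def2-SVP in the gas phase is 35.7 kcal/mol above the minimum at the reactant end of the path, with C1-O2 at 2.49 Å (bond order 0.04), C4-O2 at 1.59 Å (0.82).

Where does the transition state lie? The transition state lies at 44% of the stretch of the path in which the bonds change. The climb comes out as a barrier in electronic energy above the minimum at the reactant end of the path at B3LYP-D3(BJ)/def2-SVP in the gas phase that comes to 56.6 kcal/mol. Beside it stands a barrier in electronic energy above the minimum at the reactant end of the path at ωB97M-V/def2-TZVP//B3LYP-D3(BJ)/def2-SVP in the gas phase that comes to 59.7 kcal/mol. The blind forecast of 33.0 kcal/mol for the barrier in electronic energy above the minimum at the reactant end of the path at B3LYP-D3(BJ)/def2-SVP in the gas phase was 23.6 kcal/mol too low. On the position of that saddle point, the blind forecast that the transition state would be central holds: judged by how far the bond changes have come, the transition state is central. The forecast that the path would run in one stage holds: the path has a single stage.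

Do the two carbon-oxygen bonds change together or one after the other? C4-O2 reaches half of its change at 34% of the stretch of the path in which the bonds change, and C1-O2 reaches half of its change at 63% of that stretch. At the transition state, C4-O2 is further along than C1-O2. Regarding the sequence, the blind forecast that C4-O2 would change before C1-O2 along the path holds: along the path C1-O2 lags behind C4-O2.

Now look at C1-O2 and C4-O2 once more: at 99% of the stretch of the path in which the bonds change the electronic energy at B3LYP-D3(BJ)/def2-SVP in the gas phase is 27.5 kcal/mol above the minimum at the reactant end of the path, with C1-O2 at 1.55 Å (bond order 0.82), C4-O2 at 2.48 Å (0.03). At 99% of that stretch the path is not yet at its end: the energy there lies 15.8 kcal/mol above the minimum at the product end of the path. The step has a reaction energy in electronic energy between the minima at the two ends of the path at B3LYP-D3(BJ)/def2-SVP in the gas phase that comes to 11.7 kcal/mol.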